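Which bonds change in the step `COC(=O)OC[CH2:8][C:2](=O)[CH:4]=[N+:9]=[N-:3]>>COC(=O)OC[CH2:8][CH:4]=[C:2]=O.[N:9]#[N:3]`, and what barrier does the calculation find for it? The step drawn here, read from left to right, is a Wolff rearrangement. The bond to be made is C8-C4; the bonds to be broken are C8-C2 and C4-N9. The reactant `COC(=O)OC[CH2:8][C:2](=O)[CH:4]=[N+:9]=[N-:3]` is a diazo ketone: a methyl carbonate group stands on a two-carbon chain that ends in the methylene carbon C8. C8 is bonded to the carbonyl carbon C2, and C2 is bonded to C4, which bears one hydrogen and the diazo group. In that group N9 carries the formal positive charge and the terminal N3 the formal negative charge. The product `COC(=O)OC[CH2:8][CH:4]=[C:2]=O` is a ketene: the new bond joins C8 to C4, C2-C4 rises to a double bond, and C2 now bears C4 and its oxygen alone. C4 now bears C8, its hydrogen and C2. The two nitrogen atoms leave as the neutral molecule `[N:9]#[N:3]`, in which N9-N3, drawn double in the diazo group, is a triple bond. Gas phase, electronic energies, barriers from the reactant at its lowest located minimum; the geometries come from B3LYP-D3(BJ)/def2-SVP. -6.6 kcal/mol: by so much this step's barrier moves from B3LYP-D3(BJ)/def2-SVP, 45.1 kcal/mol, to B3LYP-D3(BJ)/def2-TZVP, 38.5 kcal/mol. For that change the class's median is -5.7 kcal/mol over 107 steps computed alike; eight of ten lie between -6.2 kcal/mol and -4.9 kcal/mol; this step lies under the lower end of that span. For a next step of this class computed alike, add the class's median to its barrier at B3LYP-D3(BJ)/def2-SVP and allow 0.8 kcal/mol either way for the barrier at B3LYP-D3(BJ)/def2-TZVP: of the steps counted, eight of ten or more bear that out. This step's own barriers, 45.1 kcal/mol at B3LYP-D3(BJ)/def2-SVP and 38.5 kcal/mol at B3LYP-D3(BJ)/def2-TZVP, differ by 6.6 kcal/mol; once the median is added the distance is 0.9 kcal/mol (the sum: 39.4 kcal/mol): outside the allowance. This step belongs to the 107 steps counted.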